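`C=[C:9]=[C:1](C)[C:3]1(C)C=[CH:2]1`

A methyl group sits on C1 and a second one on C3, two neighbouring carbons in the reaction `C=[C:9]=[C:1](C)[C:3]1(C)C=[CH:2]1>>C=[C:9]1[C:1](C)=[C:3](C)C=[CH:2]1`. A class means here the same pattern of bonds that form, break or change their order, between the same elements; its members are steps of two public data sets, computed anew. The reactant is a hydrocarbon made of two parts joined by the single bond C3-C1. One part is an allene chain: a methylene end is double-bonded to C9, and C9 is double-bonded to C1. C9 is the central carbon of that chain and bears neither hydrogen nor methyl, while C1 bears its methyl group and holds C3. The other part is a cyclopropene, a three-membered ring of C3, C2 and one unlabelled carbon. C3 is the saturated ring carbon: besides its methyl group it holds C1 and the two other ring atoms. C2 bears one hydrogen and is double-bonded to the unlabelled carbon, which also bears one hydrogen. In this step C3-C2 breaks, and the three-membered ring opens. C2-C9 forms, tying the former ring atom to the central carbon of the allene chain. C3-C1 rises to a double bond, and C1-C9 drops to a single bond. At the saddle point the reacting atoms C1, C2, C3 and C9 form a ring of four atoms. The product `C=[C:9]1[CH:2]=C[C:3](C)=[C:1]1C` has a new five-membered ring of C9, C1, C3, the unlabelled carbon and C2, with a methyl group on each end of the double bond between C1 and C3 and the methylene end on C9 outside the ring. Both barriers are electronic energies in the gas phase, counted from the minimum at the reactant end of the path, on geometries from B3LYP-D3(BJ)/def2-SVP. -3.4 kcal/mol: by so much this step's barrier moves from M06-2X/def2-TZVP, 46.0 kcal/mol, to ωB97M-V/def2-TZVP, 42.6 kcal/mol. Eight of ten of the 808 steps of its class computed alike show a move between -1.1 kcal/mol and +2.2 kcal/mol, with a median of +0.4 kcal/mol: this step lies under the lower end of that span. Between M06-2X/def2-TZVP and ωB97M-V/def2-TZVP the class's median move is small, +0.4 kcal/mol: on a next step of this class computed alike it is the allowance that counts: 1.8 kcal/mol around the barrier at M06-2X/def2-TZVP with the median added, as in eight of ten or more of these steps. This step's own sum, 46.4 kcal/mol, misses its barrier at ωB97M-V/def2-TZVP by 3.8 kcal/mol: more than the allowance; with nothing added the two barriers lie 3.4 kcal/mol apart; this step is one of the 808 steps counted.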